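`CC(=O)[N-:4][N+:8](C)=[CH2:5].C[C:9](C#N)=[CH2:3]`

An acetyl group sits on N4 and a methyl group on N8 in the left-hand molecule, and a methyl group and a cyano group sit on C9 in the right-hand one: `CC(=O)[N-:4][N+:8](C)=[CH2:5].C[C:9](C#N)=[CH2:3]>>CC(=O)[N:4]1[N:8](C)[CH2:5][C@@:9](C)(C#N)[CH2:3]1`.

As drawn, from left to right, this step is a 1,3-dipolar cycloaddition of an azomethine imine to an alkene.

What is each molecule? The left-hand one holds a chain of three reacting atoms: N4 with a negative formal charge, N8 with a positive formal charge, and C5, a methylene end joined to N8 by a double bond. The right-hand one is an alkene: C9 is joined by a double bond to C3, a second methylene end.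

Which bonds change? C5-C9 forms, joining the methylene end of the left-hand molecule to the substituted alkene carbon. N4-C3 forms, joining the negatively charged nitrogen to the methylene end of the alkene. C5-N8 drops to a single bond, and C9-C3 drops to a single bond.

What does the product hold? The two new bonds close a five-membered ring of N4, N8, C5, C9 and C3. Neither nitrogen carries a formal charge there, and C9 bears four different groups: methyl, cyano, C3 and C5.

A solvent model enters by single points alone, on the geometries optimised in the gas phase; one level serves throughout, B3LYP-D3(BJ)/def2-SVP, and the energies are electronic; each barrier stands above the separated molecules.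

From the gas phase to a conductor-like polarizable continuum model of acetonitrile this step's barrier goes from 3.3 kcal/mol to 5.0 kcal/mol; the shift with the change of medium is +1.7 kcal/mol.

With 221 steps of this class counted, the median shift of the barrier is +3.0 kcal/mol; eight of ten lie between +1.4 kcal/mol and +5.1 kcal/mol; this step, itself counted, lies within that span.

As for a further step of this class, the estimate of the barrier in the conductor-like model of acetonitrile is the value in the gas phase plus 3.0 kcal/mol; the margin on that is 2.1 kcal/mol, the span's greatest distance from the median; the margin takes up the spread of the shift: how near a continuum model comes to a real solvent is another matter; the margin of this class is larger than half of its median shift (2.1 kcal/mol against 3.0 kcal/mol): in eight of ten counted steps the barrier shifts the same way, by +1.4 kcal/mol at one end and +5.1 kcal/mol at the other.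

Carried out on this step, the rule gives 3.3 kcal/mol plus 3.0 kcal/mol, that is 6.3 kcal/mol; computed in the conductor-like model of acetonitrile, the barrier is 5.0 kcal/mol; the two lie 1.3 kcal/mol apart, inside the margin; the barrier in the gas phase, left as it is, lies 1.7 kcal/mol from the value computed in the conductor-like model of acetonitrile.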